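Here is the step, and you start with the groups around its reacting atoms: `CO[C:9]1=[CH:6][C@@H:3]2[C:2](=O)[O:1][C@H:10]1[C:4](C)=[C:7]2SC>>CO[c:9]1[cH:6][cH:3][c:7](SC)[c:4](C)[cH:10]1.O=[C:2]=[O:1]`. The step drawn here, read from left to right, is a retro-Diels-Alder loss of carbon dioxide from the bicyclic adduct of a 2-pyrone and an alkyne.

What sits at C3 and C10? Each carries one hydrogen, and each is a bridgehead of `CO[C:9]1=[CH:6][C@@H:3]2[C:2](=O)[O:1][C@H:10]1[C:4](C)=[C:7]2SC`. C3 holds the carbonyl carbon C2, C10 holds the oxygen O1, and O1 and C2 are joined to each other, making a lactone bridge of two atoms across a ring of six carbons. Beside C10 stand C9, with its methoxy group, and C4, with its methyl group. Beside C3 stand C6, which bears one hydrogen, and C7, with its methylthio group. Which bonds break? C3-C2 and C10-O1, the two that tie the bridge to the carbon ring. What departs? C2 and O1 leave as carbon dioxide, `O=[C:2]=[O:1]`. There, O1-C2 rises to a double bond. And what remains? The remaining product is `CO[c:9]1[cH:6][cH:3][c:7](SC)[c:4](C)[cH:10]1`, where the six carbons now form a benzene ring, and C3 and C10 each bear a hydrogen and their two ring neighbours.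

Electronic energies in the gas phase, barriers from the reactant at its lowest located minimum; both levels on geometries from B3LYP-D3(BJ)/def2-SVP. This step's barrier is 16.1 kcal/mol at B3LYP/def2-SVP and 15.1 kcal/mol at B3LYP-D3(BJ)/def2-SVP: it moves by -1.0 kcal/mol. Of its class 357 steps are computed alike: for them that move has a median of -0.4 kcal/mol, and eight of ten lie between -0.7 kcal/mol and -0.1 kcal/mol: this step lies under the lower end of that span. Take the barrier at B3LYP/def2-SVP of a next step computed alike and add the median of its class; the barrier at B3LYP-D3(BJ)/def2-SVP should lie within 0.3 kcal/mol of that: eight of ten or more of the counted steps lay inside. This step's own barriers, 16.1 kcal/mol at B3LYP/def2-SVP and 15.1 kcal/mol at B3LYP-D3(BJ)/def2-SVP, differ by 1.0 kcal/mol; adding the median gives 15.7 kcal/mol and leaves 0.6 kcal/mol: outside the allowance. This step is one of the 357 steps counted.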